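`C[C:6](c1ccccc1)=[N+:2]=[N-:3].N#C[C:7]#[CH:5]`

Before any energy is trusted, the bonds have to be named. Two bonds form: C6-C7 is a new bond between the carbon of `C[C:6](c1ccccc1)=[N+:2]=[N-:3]` that carries the methyl and phenyl groups and the alkyne carbon of `N#C[C:7]#[CH:5]` that carries the cyano group, and N3-C5 is a new bond between the terminal nitrogen and the alkyne carbon that bears hydrogen. As drawn, C6-N2 drops to a single bond, and C7-C5 goes from triple to double. The product is `C[C@:6]1(c2ccccc2)[N:2]=[N:3][CH:5]=[C:7]1C#N`, and its new ring counts five members as drawn. At the saddle point the reacting atoms form a ring of five atoms.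

What has to be fixed before a barrier means anything? The convention comes next: energies are given in electronic energy at B3LYP-D3(BJ)/def2-SVP in the gas phase, unless something else is named, and a barrier is counted from the separated molecules. How high, then, is the saddle point at the geometry's own level? The optimisation yields a 5.8 kcal/mol barrier in electronic energy above the separated molecules at B3LYP-D3(BJ)/def2-SVP in the gas phase. And what does ring closure return? The same calculation finds a reaction energy of -49.7 kcal/mol in electronic energy between the separate, relaxed molecules of the two sides at B3LYP-D3(BJ)/def2-SVP in the gas phase.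

What remains of that number when the energies are taken anew on the same geometries? Start with the level whose name is nearest. It gives a 12.7 kcal/mol barrier in electronic energy above the separated molecules at B3LYP/6-31G(d)//B3LYP-D3(BJ)/def2-SVP in the gas phase. As for the shift, going from B3LYP-D3(BJ)/def2-SVP to B3LYP/6-31G(d)//B3LYP-D3(BJ)/def2-SVP, in electronic energy in the gas phase, raises the barrier, counted from the separated molecules, by 6.9 kcal/mol. Its answer for the two sides is a reaction energy of -45.7 kcal/mol in electronic energy between the separate, relaxed molecules of the two sides at B3LYP/6-31G(d)//B3LYP-D3(BJ)/def2-SVP in the gas phase.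

What comes of keeping that basis set under another functional name? On the same geometries the calculation has a 7.6 kcal/mol barrier in electronic energy above the separated molecules at M06-2X/6-31G(d)//B3LYP-D3(BJ)/def2-SVP in the gas phase. Against the geometry's own level, going from B3LYP-D3(BJ)/def2-SVP to M06-2X/6-31G(d)//B3LYP-D3(BJ)/def2-SVP, in electronic energy in the gas phase, raises the barrier, counted from the separated molecules, by 1.8 kcal/mol.

Next, the two levels that share one functional name and differ in basis set. One of them returns a 4.9 kcal/mol barrier in electronic energy above the separated molecules at PBE0-D3(BJ)/def2-SVP//B3LYP-D3(BJ)/def2-SVP in the gas phase. Here going from B3LYP-D3(BJ)/def2-SVP to PBE0-D3(BJ)/def2-SVP//B3LYP-D3(BJ)/def2-SVP, in electronic energy in the gas phase, moves the barrier, counted from the separated molecules, by 0.9 kcal/mol, which counts as about the same. The other comes out with a 6.4 kcal/mol barrier in electronic energy above the separated molecules at PBE0-D3(BJ)/def2-TZVP//B3LYP-D3(BJ)/def2-SVP in the gas phase. For this one, going from B3LYP-D3(BJ)/def2-SVP to PBE0-D3(BJ)/def2-TZVP//B3LYP-D3(BJ)/def2-SVP, in electronic energy in the gas phase, moves the barrier, counted from the separated molecules, by 0.6 kcal/mol, which counts as about the same.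

One level is left to question. It delivers an 11.3 kcal/mol barrier in electronic energy above the separated molecules at ωB97X-D/def2-TZVP//B3LYP-D3(BJ)/def2-SVP in the gas phase. Its reaction energy stands as a reaction energy of -52.7 kcal/mol in electronic energy between the separate, relaxed molecules of the two sides at ωB97X-D/def2-TZVP//B3LYP-D3(BJ)/def2-SVP in the gas phase. Set beside the starting value, going from B3LYP-D3(BJ)/def2-SVP to ωB97X-D/def2-TZVP//B3LYP-D3(BJ)/def2-SVP, in electronic energy in the gas phase, raises the barrier, counted from the separated molecules, by 5.4 kcal/mol.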